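`COC(=O)C[N+:4](=[CH2:1])[O-:2].O=C1OC[CH:7]=[CH:8]1`

Five atoms carry the whole change at the saddle point: C1, N4 and O2 of `[CH2:1]=[N+:4]([O-:2])CC(=O)OC`, and C7 and C8 of `O=C1[CH:8]=[CH:7]CO1`. In the first molecule, N4 bears a formal positive charge, is drawn with a double bond to the methylene carbon C1, and holds the negatively charged O2; its remaining substituent is a methylene group that leads to a methyl ester. In the second molecule, C7 and C8 are the two alkene carbons of an unsaturated lactone, C8 standing next to the carbonyl carbon and C7 next to the ring methylene group. The labelled reaction is `COC(=O)C[N+:4](=[CH2:1])[O-:2].O=C1OC[CH:7]=[CH:8]1>>COC(=O)C[N:4]1[CH2:1][C@H:7]2COC(=O)[C@H:8]2[O:2]1`. C1-C7 forms and O2-C8 forms, so the product `COC(=O)C[N:4]1[CH2:1][C@H:7]2COC(=O)[C@H:8]2[O:2]1` contains a new ring fused to the lactone along C7-C8. In the drawn structures C1-N4 drops to a single bond, and C7-C8 drops to a single bond. The saddle point treated in this case is the exo one.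

The saddle point and the minima on both sides were optimised at B3LYP-D3(BJ)/def2-SVP; each of the other levels enters as a single point on those structures. Two questions are open. How high is the barrier at each of the levels applied? By how much does each value differ from that of the geometry's own level?

As to conventions, what follows is electronic energy at B3LYP-D3(BJ)/def2-SVP in the gas phase wherever nothing else is named, with each barrier counted from the separated molecules. For this cycloaddition, with the saddle point and the minima on both sides kept as optimised at B3LYP-D3(BJ)/def2-SVP, the barrier in electronic energy above the separated molecules in the gas phase comes to 4.5 kcal/mol at B3LYP-D3(BJ)/def2-SVP, 4.1 kcal/mol at B3LYP-D3(BJ)/6-31G(d), 10.7 kcal/mol at B3LYP-D3(BJ)/def2-TZVP, 10.2 kcal/mol at M06-2X/6-311+G(d,p), 8.7 kcal/mol at PBE0-D3(BJ)/def2-TZVP and 11.5 kcal/mol at ωB97M-V/def2-TZVP.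

The reaction energies deserve separate mention. The geometry's own level yields a -28.1 kcal/mol reaction energy in electronic energy between the separate, relaxed molecules of the two sides at B3LYP-D3(BJ)/def2-SVP in the gas phase. Next stands a -30.1 kcal/mol reaction energy in electronic energy between the separate, relaxed molecules of the two sides at B3LYP-D3(BJ)/6-31G(d)//B3LYP-D3(BJ)/def2-SVP in the gas phase, and then a -20.3 kcal/mol reaction energy in electronic energy between the separate, relaxed molecules of the two sides at B3LYP-D3(BJ)/def2-TZVP//B3LYP-D3(BJ)/def2-SVP in the gas phase. The fourth level returns a -31.4 kcal/mol reaction energy in electronic energy between the separate, relaxed molecules of the two sides at M06-2X/6-311+G(d,p)//B3LYP-D3(BJ)/def2-SVP in the gas phase. The remaining two entries are a -28.9 kcal/mol reaction energy in electronic energy between the separate, relaxed molecules of the two sides at PBE0-D3(BJ)/def2-TZVP//B3LYP-D3(BJ)/def2-SVP in the gas phase and a -30.6 kcal/mol reaction energy in electronic energy between the separate, relaxed molecules of the two sides at ωB97M-V/def2-TZVP//B3LYP-D3(BJ)/def2-SVP in the gas phase.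

The shifts of the barrier against the geometry's own level are taken in the same order. To begin, in electronic energy in the gas phase, the change from B3LYP-D3(BJ)/def2-SVP to B3LYP-D3(BJ)/6-31G(d)//B3LYP-D3(BJ)/def2-SVP moves the barrier, counted from the separated molecules, by 0.4 kcal/mol, which counts as about the same. In electronic energy in the gas phase, the change from B3LYP-D3(BJ)/def2-SVP to B3LYP-D3(BJ)/def2-TZVP//B3LYP-D3(BJ)/def2-SVP raises the barrier, counted from the separated molecules, by 6.2 kcal/mol. In electronic energy in the gas phase, the change from B3LYP-D3(BJ)/def2-SVP to M06-2X/6-311+G(d,p)//B3LYP-D3(BJ)/def2-SVP raises the barrier, counted from the separated molecules, by 5.7 kcal/mol. In electronic energy in the gas phase, the change from B3LYP-D3(BJ)/def2-SVP to PBE0-D3(BJ)/def2-TZVP//B3LYP-D3(BJ)/def2-SVP raises the barrier, counted from the separated molecules, by 4.2 kcal/mol. Finally, in electronic energy in the gas phase, the change from B3LYP-D3(BJ)/def2-SVP to ωB97M-V/def2-TZVP//B3LYP-D3(BJ)/def2-SVP raises the barrier, counted from the separated molecules, by 7.0 kcal/mol.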